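In `C[C:7]#[N+:2][C-:6](Cl)[CH:9]=[CH2:5]>>C[C:7]1=[N:2][C:6](Cl)=[CH:9][CH2:5]1`, a chlorine atom and the vinyl group sit on C6, a methyl group sits on C7, and C5 is the methylene end of that vinyl group. The step drawn here, read from left to right, is a 1,5-electrocyclisation of a C-vinyl nitrile ylide. The reactant is an open chain: C7 is triply bonded to N2, which carries a positive formal charge, and N2 is singly bonded to C6, which carries a negative formal charge. C9 bears one hydrogen atom and is doubly bonded to C5. The product is a five-membered ring with one nitrogen atom in it, and it is drawn with no formal charges. The new bond is C7-C5, which closes the ring. No bond is gone as drawn. C9-C5 drops to a single bond, and C6-C9 rises to a double bond. In the product, N2 is doubly bonded to C7, and C5 is a ring methylene group between C7 and C9. Only the level of the energy changes: the geometries are those of B3LYP-D3(BJ)/def2-SVP; a reaction energy is the difference between the reactant and the product, each at its lowest located minimum; the comparison is of electronic energies in the gas phase. This step's reaction energy is -41.9 kcal/mol at B3LYP-D3(BJ)/def2-SVP and -41.4 kcal/mol at B3LYP-D3(BJ)/def2-TZVP; the shift is +0.5 kcal/mol. Over 99 counted steps of this class, the shift has its median at +1.2 kcal/mol; +0.6 kcal/mol to +1.9 kcal/mol holds eight of ten; this step is among those counted and lies under that span. Given a further step of the class, its reaction energy at B3LYP-D3(BJ)/def2-SVP plus 1.2 kcal/mol stands for the one at B3LYP-D3(BJ)/def2-TZVP, give or take 0.7 kcal/mol, that span's farthest reach from its median; what the margin covers is the shift's spread among the counted steps, not the error of either level. On this step: -41.9 kcal/mol plus 1.2 kcal/mol gives -40.7 kcal/mol; at B3LYP-D3(BJ)/def2-TZVP the calculation gives -41.4 kcal/mol; the difference, 0.7 kcal/mol, is inside the margin; a step beyond the span's end nearer the median can still lie inside the margin, which is the span's longer side. On the same geometries the more reliable ωB97M-V/def2-TZVP gives this step a reaction energy of -52.0 kcal/mol.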